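Notes on one fragmentation. The forecaster could see the structures, the list of bonds that change, the level and the medium; it could see no number from the calculation, and nothing of the path between the two ends. What it had in front of it was this reaction: `NO[C:2](=O)[CH2:1][C:7](=[O:8])[NH2:3]>>[O:8]=[C:7]=[CH2:1].NO[C:2](=O)[NH2:3]`.

Reading the left side: C1 is a methylene carbon between two carbonyl carbons. C7 carries O8 and N3, which makes it the amide carbon. C2 carries a doubly bonded oxygen and a further oxygen, and that second oxygen carries a terminal nitrogen. The right side holds ketene, `[CH2:1]=[C:7]=[O:8]`, and `NO[C:2]([NH2:3])=O`, where N3 sits on C2. One bond forms, C2-N3, and two break, C1-C2 and C7-N3. C1-C7 rises to a double bond. N3 therefore moves from one carbonyl carbon to the other in the same step, and the two carbons C1 and C7 leave as ketene.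

The forecaster pictured C1, C2, N3 and C7 as a ring of four atoms. It reasoned that such an arrangement would be costly. The lone pair on N3 would have to reach C2 from an awkward geometry, and C7 would have to reorganize into the cumulated ketene at the same moment. The forecaster argued that no moving hydrogen would be there to relieve charge build-up. It concluded that the barrier should lie in the range of thermal four-center fragmentations. For the geometry, the forecaster pictured C1-C2 as stretched beyond a single bond and still unbroken. It expected C2-N3 to be partly formed. The forecaster reasoned that bond making and bond breaking would be roughly balanced, and that ketene would form without much further relaxation. A central position between the two ends was therefore expected.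

Now the calculation. Energies are given in electronic energy at B3LYP-D3(BJ)/def2-SVP in the gas phase, unless something else is named, and a barrier is counted from the minimum at the reactant end of the path. A look at the shape of the path comes before any height: the path runs in one stage. Between the two ends of that path lies a 28.5 kcal/mol reaction energy in electronic energy between the minima at the two ends of the path at B3LYP-D3(BJ)/def2-SVP in the gas phase. The climb itself comes out as a 71.3 kcal/mol barrier in electronic energy above the minimum at the reactant end of the path at B3LYP-D3(BJ)/def2-SVP in the gas phase. The blind forecast of 52.0 kcal/mol for the barrier in electronic energy above the minimum at the reactant end of the path at B3LYP-D3(BJ)/def2-SVP in the gas phase was 19.3 kcal/mol too low.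

Geometry next, opening with the carbon-carbon bond that breaks. The optimised structures have a C1-C2 distance of 1.51 Å at the reactant end of the path and a C1-C2 distance of 2.01 Å at the transition state. The forecast of 2.05 Å for C1-C2 was 0.04 Å too long, which counts as a hit.

Then the new bond, the one that N3 makes to the other carbonyl carbon. Here the path gives a C2-N3 distance of 1.35 Å at the product end of the path and a C2-N3 distance of 1.56 Å at the transition state. As for this distance, the forecast of 1.85 Å for C2-N3 was 0.29 Å too long.

The bond that N3 leaves still needs its numbers, and they are worth keeping beside the other two. The computed structures show a C7-N3 distance of 1.36 Å at the reactant end of the path and a C7-N3 distance of 1.62 Å at the transition state.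

Before going on to electrons, a note on terms for later reading: by bond order is meant the Wiberg bond order in the IAO basis, by charge the IAO charge. How does the charge sit on the two atoms at the edges of the moving framework? The methylene carbon shows C1 with a charge of -0.35 e at the reactant end of the path and C1 with a charge of -0.49 e at the transition state. The migrating nitrogen shows N3 with a charge of -0.49 e at the reactant end of the path and N3 with a charge of -0.34 e at the transition state.

What does the motion across the barrier look like? It comes with a single imaginary frequency of 484i cm-1. Of the stretching of the three forming and breaking bonds in the imaginary mode, C1-C2 makes up 78%. Of the stretching of the three forming and breaking bonds in the imaginary mode, C2-N3 makes up 11%. Of the stretching of the three forming and breaking bonds in the imaginary mode, C7-N3 makes up 11%.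

How far has each bond come? For the three bonds on the list of forming and breaking, the calculation has a bond order of 0.75 for C2-N3 at the transition state, a bond order of 0.45 for C1-C2 and a bond order of 0.70 for C7-N3. The two bonds of the ketene unit carry a bond order of 1.21 for C1-C7 and a bond order of 1.88 for C7-O8. Put as progress, C2-N3 stands at 62% of its change in bond order. Likewise, C1-C2 stands at 54% of its change in bond order. For the bond to the amide carbon, C7-N3 stands at 44% of its change in bond order. The three forming and breaking bonds have made 53% of their change in bond order on average, and the spread among them comes as a synchronicity of 0.91 at the transition state. The blind forecast that the transition state would be central holds: the saddle point is central.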